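Let us start with what is drawn on the board: `[CH:5]#[N+:6][CH2-:2].C1C[C:4](=[O:8])C1>>C1C[C:4]2(C1)[CH:5]=[N:6][CH2:2][O:8]2`. On the left, C5 carries one hydrogen and is triply bonded to N6, which has the formal positive charge. N6 also holds C2, a methylene end with the formal negative charge. On the right we have a four-membered ring ketone: C4 is the carbonyl carbon, O8 is its oxygen, and a ring methylene group stands on either side of C4.

The step drawn here, read from left to right, is a 1,3-dipolar cycloaddition of a nitrile ylide to a carbonyl group.

Reading across the arrow, two bonds form, C5-C4 and C2-O8. C4-O8 drops to a single bond, and C5-N6 drops from a triple to a double bond. A five-membered ring closes through C4, C5, N6, C2 and O8, and C4 becomes a spiro centre shared with the four-membered ring.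

Our saddle point and the minima on both sides were optimised at B3LYP-D3(BJ)/def2-SVP, and every other level here is a single point on those geometries. Two questions go on the board. How high is the climb at each level, and what energy separates the two sides of the arrow?

Barriers are counted from the separated molecules; unless something else is named they are given in electronic energy, in the gas phase, at B3LYP-D3(BJ)/def2-SVP. At the geometry's own level, the calculation has a barrier in electronic energy above the separated molecules at B3LYP-D3(BJ)/def2-SVP in the gas phase that comes to 3.7 kcal/mol. For the whole step, we write down a reaction energy in electronic energy between the separate, relaxed molecules of the two sides at B3LYP-D3(BJ)/def2-SVP in the gas phase that comes to -52.2 kcal/mol.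

Now we turn to B3LYP/def2-SVP. Here we note a barrier in electronic energy above the separated molecules at B3LYP/def2-SVP//B3LYP-D3(BJ)/def2-SVP in the gas phase that comes to 8.8 kcal/mol. Beside it goes a reaction energy in electronic energy between the separate, relaxed molecules of the two sides at B3LYP/def2-SVP//B3LYP-D3(BJ)/def2-SVP in the gas phase that comes to -47.0 kcal/mol. What does the dispersion term do to the climb? At B3LYP-D3(BJ)/def2-SVP, in electronic energy, the D3(BJ) dispersion term lowers the barrier, counted from the separated molecules, by 5.1 kcal/mol.

The remaining level on our board is ωB97X-D/def2-SVP, with a different functional. The step now shows a barrier in electronic energy above the separated molecules at ωB97X-D/def2-SVP//B3LYP-D3(BJ)/def2-SVP in the gas phase that comes to 4.9 kcal/mol. Across the arrow stands a reaction energy in electronic energy between the separate, relaxed molecules of the two sides at ωB97X-D/def2-SVP//B3LYP-D3(BJ)/def2-SVP in the gas phase that comes to -59.3 kcal/mol. How far apart are this level and the geometry's own for the climb? Going from B3LYP-D3(BJ)/def2-SVP to ωB97X-D/def2-SVP//B3LYP-D3(BJ)/def2-SVP, in electronic energy in the gas phase, raises the barrier, counted from the separated molecules, by 1.2 kcal/mol.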